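`O=[N+]([O-])/[C:4](=[CH:7]/[CH:9]=[CH2:2])[CH:3]=[CH2:5]`

What happens to this nitro compound, and how much does the height of its barrier depend on the kind of calculation?

Start with what is drawn, and with the groups. A nitro group stands on C4, with a formal plus charge on its nitrogen and a formal minus charge on one oxygen. C4 bears no hydrogen and lies inside an open chain of six carbons, running C5, C3, C4, C7, C9, C2, with double bonds at C3-C5, C4-C7 and C2-C9. The nitro group is the one substituent on that chain: C3, C7 and C9 each carry one hydrogen, and the two chain ends, C2 and C5, are methylene ends with two hydrogens each. The C4-C7 double bond has C3 and C9 on the same side, with the nitro group opposite C9.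

The step as drawn is `O=[N+]([O-])/[C:4](=[CH:7]/[CH:9]=[CH2:2])[CH:3]=[CH2:5]>>O=[N+]([O-])[C:4]1=[CH:3][CH2:5][CH2:2][CH:9]=[CH:7]1`.

The step drawn here, read from left to right, is a 6 pi electrocyclic ring closure.

The two chain ends join: C2-C5 forms, and it is the one bond that forms in this step. No bond breaks. The five bonds of the open chain all change order. C3-C5 drops to a single bond. C7-C4 drops to a single bond. C2-C9 drops to a single bond. C4-C3 rises to a double bond. C9-C7 rises to a double bond. What is new in the product, `O=[N+]([O-])[C:4]1=[CH:3][CH2:5][CH2:2][CH:9]=[CH:7]1`, is a six-membered ring closed by C2-C5, with methylene groups at C2 and C5, and the nitro group on C4, now a ring carbon with its double bond to C3.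

Gas phase, electronic energies, barriers from the reactant at its lowest located minimum; the geometries come from B3LYP-D3(BJ)/def2-SVP.

Between B3LYP/def2-SVP and B3LYP-D3(BJ)/def2-SVP this step's barrier moves by -1.7 kcal/mol: from 25.4 kcal/mol to 23.7 kcal/mol.

For that change the class's median is -1.5 kcal/mol over 171 steps computed alike; eight of ten lie between -3.3 kcal/mol and -1.0 kcal/mol; this step lies inside that span.

Add the class's median to a barrier at B3LYP/def2-SVP: in eight of ten or more of these steps the sum lay within 1.8 kcal/mol of the barrier at B3LYP-D3(BJ)/def2-SVP; on a next step of the class allow for as much.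

For this step too the sum came within the allowance: 23.9 kcal/mol, 0.2 kcal/mol from its barrier at B3LYP-D3(BJ)/def2-SVP.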